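Student: If I quote a barrier for this ring closure, how much does the number depend on the level I name with it?

Start with the molecule itself, `C=[C:4]=[N:2][CH:5]=[C:3](C)C`. C4 is the central carbon of a cumulated unit: on one side it carries a terminal methylene group by a double bond, on the other it is doubly bonded to N2. N2 is joined by a single bond to C5, a carbon with one hydrogen, and C5 is doubly bonded to C3, which bears two methyl groups. C3 and C4 are the two ends of this chain of four atoms, and in the product `C=[C:4]1[N:2]=[CH:5][C:3]1(C)C` they are joined.

Now read the changes off the drawing. The bond C3-C4 forms. C3-C5 drops to a single bond. C5-N2 rises to a double bond. C4-N2 drops to a single bond. The methylene group stays on C4 and both methyl groups stay on C3. At the saddle point the reacting atoms C3, C4, N2 and C5 form a ring of four atoms.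

The saddle point and the minima on both sides of it were optimised at B3LYP-D3(BJ)/def2-SVP; every other level is a single point on those geometries. Two questions are open. How high is the climb to the saddle point at each level? And where does the product end of the path lie against the reactant end?

A word on conventions before any energy: unless something else is named, an energy here is an electronic energy at B3LYP-D3(BJ)/def2-SVP in the gas phase, and a barrier is counted from the minimum at the reactant end of the path.

On the barriers, the calculation gives this step a 43.3 kcal/mol barrier in electronic energy above the minimum at the reactant end of the path at B3LYP-D3(BJ)/def2-SVP in the gas phase. With the dispersion term left out it has a 44.1 kcal/mol barrier in electronic energy above the minimum at the reactant end of the path at B3LYP/def2-SVP//B3LYP-D3(BJ)/def2-SVP in the gas phase. The third level gives a 42.9 kcal/mol barrier in electronic energy above the minimum at the reactant end of the path at M06-2X/def2-TZVP//B3LYP-D3(BJ)/def2-SVP in the gas phase.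

The reaction energies come next, in the same order of levels. The calculation finds a reaction energy in electronic energy between the minima at the two ends of the path at B3LYP-D3(BJ)/def2-SVP in the gas phase that comes to 5.0 kcal/mol. Next comes a reaction energy in electronic energy between the minima at the two ends of the path at B3LYP/def2-SVP//B3LYP-D3(BJ)/def2-SVP in the gas phase that comes to 5.6 kcal/mol. Then comes a reaction energy in electronic energy between the minima at the two ends of the path at M06-2X/def2-TZVP//B3LYP-D3(BJ)/def2-SVP in the gas phase that comes to 2.8 kcal/mol.

That leaves your actual question, the shifts of the barrier against the geometry's own level. According to the calculation, in electronic energy in the gas phase, the change from B3LYP-D3(BJ)/def2-SVP to B3LYP/def2-SVP//B3LYP-D3(BJ)/def2-SVP moves the barrier, counted from the minimum at the reactant end of the path, by 0.9 kcal/mol, which counts as about the same. For the other level, in electronic energy in the gas phase, the change from B3LYP-D3(BJ)/def2-SVP to M06-2X/def2-TZVP//B3LYP-D3(BJ)/def2-SVP moves the barrier, counted from the minimum at the reactant end of the path, by 0.3 kcal/mol, which counts as about the same.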